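`CC[C:5](=[O:4])[N:1](C)[SiH:6](C)C>>CC/[C:5]([O:4][SiH:6](C)C)=[N:1]\C`

`C[N:1]([C:5](c1ccncc1)=[O:4])[SiH:6](C)C>>C/[N:1]=[C:5](\c1ccncc1)[O:4][SiH:6](C)C`

The two reactions shown share their class: either one, taken from left to right as drawn, is a 1,3-shift of a silyl group from nitrogen to oxygen.

One group separates the two reactions: the ethyl member carries an ethyl group on C5, and the 4-pyridyl member carries a 4-pyridyl group there, a six-membered ring with one ring nitrogen, joined to C5 through the ring carbon opposite that nitrogen. C5 is one of the atoms whose bonds change, and the group stands directly on it on both sides of each reaction. That places the group next to N1 and O4, with no bond to Si6. The ring nitrogen of the 4-pyridyl group is a separate atom from N1, and none of its bonds change. The left-hand side of each member is an amide: C5 is the carbonyl carbon, double-bonded to O4, and N1 bears a methyl group and the dimethylsilyl group through Si6. The right-hand side of each member is an isomer of that amide, with Si6 on O4. The new bond is Si6-O4, and Si6-N1 is gone. N1-C5 rises to a double bond, and C5-O4 drops to a single bond.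

Neither the level nor the medium changes: each number is a reaction energy at B3LYP-D3(BJ)/def2-SVP in the gas phase; both reaction energies are defined alike: the difference between the reactant and the product, each at its lowest located minimum, with the left-hand side subtracted; neither kind of energy has structures of its own: structures and harmonic frequencies are those of B3LYP-D3(BJ)/def2-SVP; which member has the lower, that is the more negative, reaction energy is said only for differences above 1.0 kcal/mol; in the free energies the temperature is 298.15 K and each molecule is an ideal gas at 1 atm.

The ethyl member has a reaction energy of 6.2 kcal/mol in electronic energy, the 4-pyridyl member one of 3.2 kcal/mol; the two differ by 3.0 kcal/mol, with the 4-pyridyl member the lower.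

In free energy, 5.1 kcal/mol is computed as the reaction energy of the ethyl member, 2.7 kcal/mol as that of the 4-pyridyl member; the 4-pyridyl member's reaction energy is the lower of the two, by 2.4 kcal/mol.

On paper, the 4-pyridyl member's reaction forwards and the ethyl member's backwards add up to an exchange, whose energy is the 4-pyridyl member's reaction energy less the ethyl member's.

The shifts from electronic energy to free energy are -1.1 kcal/mol (the ethyl member) and -0.5 kcal/mol (the 4-pyridyl member); that takes the difference from -3.0 kcal/mol to -2.4 kcal/mol: a change of 0.6 kcal/mol.

In this class, where 216 pairs of 160 reactions are counted, this change of the kind of energy shifts a reaction energy by 0.9 kcal/mol and the difference within a pair by 0.5 kcal/mol, median sizes; in eight pairs out of ten the difference changes by at most 1.0 kcal/mol; a lower member can be named in electronic energy in 95 pairs: in free energy the same member is lower in 66, the other in none, and the call is too close in 29; this pair was itself counted.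

If the pair is a new one of this class, take the difference as it stands in electronic energy and use that value in free energy: eight pairs out of ten stay within 1.0 kcal/mol; the lower member stays the lower in 66 of 95 pairs that can be ranked; one reaction energy alone shifts by 0.9 kcal/mol in the median, more than the 0.5 kcal/mol of a difference but short of double; what is measured is the change of the kind of energy, not the error of the harmonic treatment.

This pair's own difference changes by 0.6 kcal/mol between the two settings, within the rule's 1.0 kcal/mol; the 4-pyridyl member stays the lower member, in electronic energy and in free energy.

How often such an estimate holds was counted on some computed cases of the class; for further cases it may hold less often.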